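At the reactant end of the path I have two molecules on the page, `C=CN=[N+]=[N-]` and `C#CC(C)=O`, each with all its drawn bonds intact. The change as drawn, with the atoms labelled, is `C=C[N:3]=[N+:9]=[N-:5].CC(=O)[C:4]#[CH:1]>>C=C[n:3]1[n:9][n:5][cH:1][c:4]1C(C)=O`. As drawn, from left to right, this step is a 1,3-dipolar cycloaddition of an azide to an alkyne.

Reading the labels is the opening job for anyone who plans to make this ring. The azide is a chain of three nitrogens, running N3, N9, N5, and N3 carries the vinyl group. The chain is drawn with a plus on N9 and a minus on N5. The alkyne has two different ends: C4 carries the acetyl group and C1 carries the hydrogen. Two bonds form, N3-C4 and N5-C1. N9 takes no bond to carbon and stays in the middle of the chain. The product as drawn holds a five-membered ring of three nitrogens and two carbons, and it is drawn with neither a plus nor a minus. The vinyl group stays on its nitrogen and the acetyl group stays on its carbon, and those two ring atoms are neighbours.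

What I want from the calculation is a height and a place on the path. The ground rules come ahead of any number. Throughout, energies are given in electronic energy at B3LYP-D3(BJ)/def2-SVP in the gas phase and a barrier is counted from the complex of the two partners, unless something else is named. Likewise, by bond order is meant the Wiberg bond order in the IAO basis, by charge the IAO charge. The path runs in one stage.

Take the atoms that have to meet, N3 with C4 and N5 with C1. Once 1% of the stretch of the path in which the bonds change lies behind, the electronic energy at B3LYP-D3(BJ)/def2-SVP in the gas phase has come to 9.7 kcal/mol above the complex of the two partners; N3-C4 measures 2.43 Å (bond order 0.08), N5-C1 measures 2.61 Å (0.06).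

Now the top of the climb. Where does the transition state lie? The transition state comes at 33% of the stretch of the path in which the bonds change. How high does it stand? The climb comes to a 16.0 kcal/mol barrier at B3LYP-D3(BJ)/def2-SVP in the gas phase, in electronic energy, above the complex of the two partners, and beside it stands a 21.4 kcal/mol barrier at ωB97M-V/def2-TZVP//B3LYP-D3(BJ)/def2-SVP in the gas phase, in electronic energy, above the complex of the two partners. How far have the two forming bonds come there? At the transition state the two forming bonds stand, on average, at 22% of their change in bond order; under 40% counts as early and over 60% as late, so it is early; the per cent of the stretch measures something else, the place on the way. Back to N3-C4 and N5-C1 at that same place on the path. Once 33% of the stretch of the path in which the bonds change lies behind, the electronic energy at B3LYP-D3(BJ)/def2-SVP in the gas phase has come to 16.0 kcal/mol above the complex of the two partners; N3-C4 measures 2.17 Å (bond order 0.27), N5-C1 measures 2.19 Å (0.30).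

From the point at 33% of that stretch the energy has 87.2 kcal/mol yet to fall to the minimum at the product end of the path. The calculation gives a reaction energy of -71.2 kcal/mol at B3LYP-D3(BJ)/def2-SVP in the gas phase, in electronic energy, between the minima at the two ends of the path.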